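On seeing `n1n(c2ncc([c:8](c2c1C)[Cl:6])C(=O)NCc1ccc(-c2c(onc2C)C)cc1)Cc1ccccn1.C[S-:1]>>c1cccnc1Cn1nc(c2[c:8]([S:1]C)c(cnc21)C(NCc1ccc(-c2c(noc2C)C)cc1)=O)C.[Cl-:6]`, the forecaster reasoned that the methanethiolate sulfur would attack C8 and displace chloride. The step is an attack by an anion on an aromatic carbon that carries a halogen. Reading the drawing myself: in the substrate C8 bears Cl6, and the methanethiolate carries its formal negative charge on S1. In the products C8 bears S1, and Cl6 stands alone as chloride. Two bonds change: C8-S1 forms and C8-Cl6 breaks.

Back to the forecaster's reasoning. The forecaster judged C8 to be well activated, para to the ring nitrogen and right beside the carboxamide group. It reasoned that negative charge could spread onto that nitrogen and into the amide carbonyl. The fused pyrazole should donate some electron density and offset this slightly. The forecaster assumed that a weak contact from the amide hydrogen to the thiolate sulfur would hold the partners together. That contact should stabilise the reactant side and raise the barrier. It should also persist at the highest point, so much of its stabilisation should carry over. The thiolate was thought to be a soft, well-stabilised anion and, mistakenly, of limited force as a nucleophile; methanethiolate is in fact a strong nucleophile. Chloride should be a good leaving group. With that pairing, the forecaster expected either one concerted event or a very shallow addition intermediate. The highest point should combine advanced sulfur bonding with a clearly stretched carbon-chlorine bond. The forecaster argued that good ring activation should be weighed against the lost stability of the contact and the supposedly limited nucleophilic force of sulfur.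

Three things to check: the barrier, and the lengths of C8-S1 and C8-Cl6 at the saddle. Behind both geometries and energies stands a neural network potential, OrbMol v2. For reading the energies, gas-phase electronic energy is meant, measured from the complex of both partners. GFN2-xTB gave both the charges and the Wiberg bond orders.

How high is the climb? It comes out as an 8.8 kcal/mol barrier. The blind forecast of 14.0 kcal/mol for the barrier turned out 5.2 kcal/mol too high. On the energy balance of the step, the calculation shows a reaction energy of -26.6 kcal/mol between the path's two minima, the products staying together as one complex. Just one starting conformer and arrangement of the partners was followed.

Now the sulfur side. The saddle point carries a C8-S1 bond order of 0.37 in the transition state. The product has a C8-S1 distance of 1.78 Å at the end of the path, and the computed saddle point has C8-S1 of length 2.45 Å in the transition structure. The forecast of 2.20 Å for C8-S1 came out 0.25 Å too short.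

Now the chlorine side. The saddle point carries a C8-Cl6 bond order of 0.92. The reactant has C8-Cl6 measuring 1.73 Å at the path's start, and the saddle point has C8-Cl6 of length 1.78 Å at the saddle point. The guess of 2.10 Å for C8-Cl6 lay 0.32 Å too long. The potential was trained to match ωB97M-V with def2-TZVPD. The energy of the saddle point was lowered by three tenths of a kcal/mol, a shift fitted to DFT on similar steps.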